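`C[C@H:7]1[CH:8]=[C:3](C2CCCC2)[CH2:4][S:6]1(=O)=O>>C/[CH:7]=[CH:8]/[C:3](C1CCCC1)=[CH2:4].O=[S:6]=O`

`CC(=O)OC[C:3]1=[CH:8][C@H:7](C)[S:6](=O)(=O)[CH2:4]1>>CC(=O)OC[C:3](/[CH:8]=[CH:7]/C)=[CH2:4].O=[S:6]=O`

Each of the two reactions drawn here, read from left to right, is a cheletropic loss of sulfur dioxide from a 3-sulfolene to a diene.

One group separates the two structures: the substituent on C3, a cyclopentyl ring in the cyclopentyl member and an acetoxymethyl group in the acetoxymethyl member. The cyclopentyl group is joined through a ring carbon, the acetoxymethyl group through its methylene carbon, which bears the acetate oxygen. Each reactant is a five-membered cyclic sulfone with one ring double bond. Going round the ring from sulfur, S6 is bonded to C7, C7 to C8, C8 to C3, C3 to C4, and C4 back to S6. C8 and C3 share the ring double bond, C7 is a stereocentre carrying a methyl group, and C4 is a methylene carbon. In both members C7-S6 and C4-S6 break, and no bond forms between atoms that were apart. C7-C8 rises to a double bond, C3-C4 rises to a double bond, and C8-C3 drops to a single bond. The varied group stands on C3, an atom in neither breaking bond and next to C4, which is an atom of one. The products are sulfur dioxide, holding S6, and an open-chain diene that keeps the varied group on C3 and the methyl group on C7.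

Both kinds of energy are computed on one set of geometries, optimised at B3LYP-D3(BJ)/def2-SVP, with the harmonic frequencies from there; a gap is called only where it is larger than 1.0 kcal/mol; the level and the medium stay the same throughout: B3LYP-D3(BJ)/def2-SVP, in the gas phase; a barrier means, for both members, the height above the reactant at its lowest located minimum; the zero-point-corrected energy is the electronic energy plus the zero-point energy of the harmonic vibrations.

In electronic energy the barrier is 18.7 kcal/mol for the cyclopentyl member and 16.2 kcal/mol for the acetoxymethyl member, a gap of 2.5 kcal/mol with the acetoxymethyl member as the lower.

The barriers in the zero-point-corrected energy are 16.7 kcal/mol for the cyclopentyl member and 14.3 kcal/mol for the acetoxymethyl member: the two lie 2.4 kcal/mol apart, and the acetoxymethyl member has the lower barrier.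

The change from electronic energy to the zero-point-corrected energy moves the cyclopentyl member's barrier by -2.0 kcal/mol and the acetoxymethyl member's by -1.9 kcal/mol; the gap between the two, counted as the acetoxymethyl member's barrier less the cyclopentyl member's, changes from -2.5 kcal/mol to -2.4 kcal/mol, by 0.1 kcal/mol.

With 397 pairs of 293 reactions of this class counted, the same change of the kind of energy moves a barrier by 1.9 kcal/mol in the median and a pair's gap by 0.2 kcal/mol, sizes without sign; eight of ten gaps move by 0.3 kcal/mol or less; counted over the 225 pairs whose gap is called in electronic energy: the same order in the zero-point-corrected energy in 211, the other order in none, too close to call in 14; this pair is among those counted.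

Where a further pair of the class comes in, carry the gap over from electronic energy to the zero-point-corrected energy unchanged and allow 0.3 kcal/mol, which covers eight cases of ten; a single barrier is another matter: its median move, 1.9 kcal/mol, is at least twice the gap's, 0.2 kcal/mol; what is counted is what the change of the kind of energy does to a pair's gap, not the error of the harmonic treatment.

With 0.1 kcal/mol, the move of this pair's gap lies within the allowance of 0.3 kcal/mol; the order of the two holds, with the acetoxymethyl member the lower in electronic energy as in the zero-point-corrected energy.

How often such an estimate holds was counted on some computed cases of the class; for further cases it may hold less often.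

Outside that comparison, on the same geometries, the more reliable ωB97M-V/def2-TZVP gives electronic barriers of 33.3 kcal/mol for the cyclopentyl member and 30.7 kcal/mol for the acetoxymethyl member.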